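The methyl member: `C[C:4]1=[CH:2][CH:8]=[CH:9]C1.FC(F)(F)[CH:7]=[O:5]>>C[C@@:4]12C[C@@H:9]([CH:8]=[CH:2]1)[O:5][C@H:7]2C(F)(F)F`

The cyano member: `N#C[C:4]1=[CH:2][CH:8]=[CH:9]C1.FC(F)(F)[CH:7]=[O:5]>>N#C[C@@:4]12C[C@@H:9]([CH:8]=[CH:2]1)[O:5][C@H:7]2C(F)(F)F`

Each of the two reactions drawn here, read from left to right, is a hetero-Diels-Alder reaction of a diene with a heterodienophile.

The two reactions differ at a single position: the group on C4, methyl in the methyl member and cyano in the cyano member. In each member the diene is a cyclopentadiene, a five-membered carbon ring with double bonds C4-C2 and C8-C9 and an unlabelled methylene carbon between C9 and C4. The heterodienophile is trifluoroacetaldehyde in both members, with its carbon-oxygen double bond C7-O5 and a trifluoromethyl group on C7. Two bonds form, C4-C7 and C9-O5, each joining an end of the diene to the heterodienophile. C4-C2, C8-C9 and C7-O5 each drop to a single bond, and C2-C8 rises to a double bond. The varied group stands directly on a reacting atom: C4 gains the new bond to C7 and keeps its methyl or cyano group, ending with four carbon neighbours. The products are bicyclic ethers with C4 and C9 as bridgeheads, linked by the methylene carbon, by C2-C8 and by C7-O5. Their six-membered ring C4, C2, C8, C9, O5, C7 contains the oxygen, and C7 keeps the trifluoromethyl group.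

A gap is called only where it is larger than 1.0 kcal/mol; every barrier below is an electronic energy in the gas phase; the two barriers have one kind of zero: the separated molecules; the geometries come from B3LYP-D3(BJ)/def2-SVP for both levels.

At M06-2X/def2-TZVP one finds a barrier of 11.0 kcal/mol for the methyl member and of 15.5 kcal/mol for the cyano member; between the two lies a gap of 4.5 kcal/mol, the methyl member being the lower.

For the methyl member the barrier at ωB97M-V/def2-TZVP is 10.5 kcal/mol, for the cyano member it is 14.7 kcal/mol; between the two lies a gap of 4.2 kcal/mol, the methyl member being the lower.

Set against M06-2X/def2-TZVP, ωB97M-V/def2-TZVP moves the methyl member's barrier by -0.5 kcal/mol and the cyano member's by -0.8 kcal/mol; with its sign, as the cyano member's barrier less the methyl member's, the gap reads +4.5 kcal/mol and then +4.2 kcal/mol: a move of 0.3 kcal/mol.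

Taking the counted pairs of the class together, 527 pairs of 530 reactions, the median size of a barrier's move is 0.5 kcal/mol, that of a gap's move 0.2 kcal/mol; 0.4 kcal/mol or less holds for eight of ten gaps; counted over the 379 pairs whose gap is called at M06-2X/def2-TZVP: the same order at ωB97M-V/def2-TZVP in 361, the other order in none, too close to call in 18; this pair is one of those counted.

If a further pair of this class is in question, the gap at M06-2X/def2-TZVP stands for the gap at ωB97M-V/def2-TZVP, give or take 0.4 kcal/mol in eight cases of ten; the barriers themselves move at least twice as far: 0.5 kcal/mol in the median against 0.2 kcal/mol; none of these numbers says how accurate either level is.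

This pair's own move of the gap, 0.3 kcal/mol, lies within the 0.4 kcal/mol of eight in ten; and the order stands: the lower barrier is the methyl member's at M06-2X/def2-TZVP and at ωB97M-V/def2-TZVP.

How often such an estimate holds was counted on some computed cases of the class; for further cases it may hold less often.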